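Notes to self on this step. The two bonds to make in `N#CC[N:5]=[N+:8]=[N-:9].CC/[CH:3]=[CH:4]/C=O>>CC[C@@H:3]1[N:9]=[N:8][N:5](CC#N)[C@H:4]1C=O` are N5-C4 and N9-C3. Nothing gets broken outright: N5-N8 drops to a single bond, and C4-C3 drops to a single bond as well. C3 carries the ethyl group, C4 the aldehyde group and N5 the cyanomethyl group. Going round the product from C3 through N9, N8, N5 and C4 and back to C3 gives a five-membered ring.

The step drawn here, read from left to right, is a 1,3-dipolar cycloaddition of an azide to an alkene.

For the record of how this was done: the saddle point and the minima on both sides were optimised at B3LYP-D3(BJ)/def2-SVP in gas phase. At the saddle point the reacting atoms form a ring of five atoms, and the aldehyde's carbonyl group is s-trans to the reacting double bond beside it. Every other level below is a single point on those geometries. Open questions for me: how high is the barrier at the geometry's own level, what is the reaction energy there, and by how much does each number differ at each other level?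

Unless something else is named, an energy here is an electronic energy at B3LYP-D3(BJ)/def2-SVP in the gas phase, and a barrier is counted from the separated molecules. For the saddle point, the calculation has a barrier of 12.1 kcal/mol in electronic energy above the separated molecules at B3LYP-D3(BJ)/def2-SVP in the gas phase. Across on the product side there is a reaction energy in electronic energy between the separate, relaxed molecules of the two sides at B3LYP-D3(BJ)/def2-SVP in the gas phase that comes to -26.6 kcal/mol.

Now the single points, one functional after another, with the basis sets sorted out at the end. Begin with the level that carries no dispersion term. The saddle point there comes out with a barrier of 20.2 kcal/mol in electronic energy above the separated molecules at B3LYP/def2-SVP//B3LYP-D3(BJ)/def2-SVP in the gas phase. Alongside it goes a reaction energy in electronic energy between the separate, relaxed molecules of the two sides at B3LYP/def2-SVP//B3LYP-D3(BJ)/def2-SVP in the gas phase that comes to -19.0 kcal/mol. Written as a shift, at B3LYP-D3(BJ)/def2-SVP, in electronic energy, the D3(BJ) dispersion term lowers the barrier, counted from the separated molecules, by 8.1 kcal/mol.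

Next, a different functional and a different basis set. For the saddle point I note down a barrier of 16.9 kcal/mol in electronic energy above the separated molecules at M06-2X/6-311+G(d,p)//B3LYP-D3(BJ)/def2-SVP in the gas phase. The product end of this entry is a reaction energy in electronic energy between the separate, relaxed molecules of the two sides at M06-2X/6-311+G(d,p)//B3LYP-D3(BJ)/def2-SVP in the gas phase that comes to -30.7 kcal/mol. Set against B3LYP-D3(BJ)/def2-SVP, M06-2X/6-311+G(d,p)//B3LYP-D3(BJ)/def2-SVP raises the barrier, counted from the separated molecules, by 4.8 kcal/mol, both in electronic energy in the gas phase.

Two entries remain, one functional with two basis sets. Start with the basis set already used for the geometries. How high is the barrier there? Computed, it is a barrier of 16.3 kcal/mol in electronic energy above the separated molecules at ωB97X-D/def2-SVP//B3LYP-D3(BJ)/def2-SVP in the gas phase. Beside that stands a reaction energy in electronic energy between the separate, relaxed molecules of the two sides at ωB97X-D/def2-SVP//B3LYP-D3(BJ)/def2-SVP in the gas phase that comes to -33.7 kcal/mol. Set against B3LYP-D3(BJ)/def2-SVP, ωB97X-D/def2-SVP//B3LYP-D3(BJ)/def2-SVP raises the barrier, counted from the separated molecules, by 4.2 kcal/mol, both in electronic energy in the gas phase.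

Last entry, the other basis set. What does the barrier come to now? My note for the saddle point says a barrier of 20.9 kcal/mol in electronic energy above the separated molecules at ωB97X-D/def2-TZVP//B3LYP-D3(BJ)/def2-SVP in the gas phase. For the two sides of the step I have a reaction energy in electronic energy between the separate, relaxed molecules of the two sides at ωB97X-D/def2-TZVP//B3LYP-D3(BJ)/def2-SVP in the gas phase that comes to -26.8 kcal/mol. Set against B3LYP-D3(BJ)/def2-SVP, ωB97X-D/def2-TZVP//B3LYP-D3(BJ)/def2-SVP raises the barrier, counted from the separated molecules, by 8.8 kcal/mol, both in electronic energy in the gas phase.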